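`CO/[CH:8]=[CH:7]/[CH:6]=[CH:2]/C.FC[CH:3]=[O:9]`

Study notes, reading the drawing first. The diene has a methoxy group on C8 and a methyl group on C2, and those two carbons are its ends. The other partner is an aldehyde: C3 carries a fluoromethyl group and is double-bonded to O9. The reaction as drawn is `CO/[CH:8]=[CH:7]/[CH:6]=[CH:2]/C.FC[CH:3]=[O:9]>>CO[C@@H:8]1[CH:7]=[CH:6][C@H:2](C)[C@H:3](CF)[O:9]1`.

The step drawn here, read from left to right, is a hetero-Diels-Alder reaction of a diene with a heterodienophile.

Two new bonds close the ring: C2-C3 and C8-O9. C6-C7 rises to a double bond, while C2-C6, C7-C8 and C3-O9 drop to a single bond. The product ring has six atoms: C8, C7, C6, C2, C3 and O9. The transition state is endo, with the reacting atoms in a ring of six.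

How high should the climb be? The forecaster reasoned that the methoxy-bearing diene and the aldehyde should make a strong donor-acceptor match. It thought an aldehyde should still be only modestly reactive as a dienophile. The forecaster judged that the fluoromethyl group should help only moderately. A barrier was expected somewhat above that of a classic activated all-carbon case. The forecaster reasoned that converting a carbonyl pi bond should be less rewarding than converting an alkene pi bond. The step should run clearly downhill, but it should release less than an all-carbon case would.

Now for the calculation. Energies are given in electronic energy at ωB97M-V/def2-TZVP//B3LYP-D3(BJ)/def2-SVP in the gas phase and a barrier is counted from the separated molecules, unless something else is named. The calculation gives a barrier of 15.8 kcal/mol at ωB97M-V/def2-TZVP//B3LYP-D3(BJ)/def2-SVP in the gas phase, in electronic energy, above the separated molecules. On the height of this saddle point, the blind forecast of 21.0 kcal/mol for the barrier in electronic energy above the separated molecules at ωB97M-V/def2-TZVP//B3LYP-D3(BJ)/def2-SVP in the gas phase was 5.2 kcal/mol too high.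

Next I swap the method and leave the structures alone: with the saddle point and the minima on both sides kept as optimised at B3LYP-D3(BJ)/def2-SVP, the barrier in electronic energy above the separated molecules in the gas phase comes to 10.2 kcal/mol at B3LYP-D3(BJ)/def2-SVP, 14.4 kcal/mol at M06-2X/6-311+G(d,p), 12.6 kcal/mol at M06-2X/6-31G(d), 15.7 kcal/mol at ωB97X-D/6-311+G(d,p) and 15.8 kcal/mol at ωB97M-V/def2-TZVP. Taking the geometry's own level as the reference, from B3LYP-D3(BJ)/def2-SVP to M06-2X/6-31G(d)//B3LYP-D3(BJ)/def2-SVP the barrier, counted from the separated molecules, rises by 2.4 kcal/mol; both barriers are in electronic energy in the gas phase. Next, from B3LYP-D3(BJ)/def2-SVP to M06-2X/6-311+G(d,p)//B3LYP-D3(BJ)/def2-SVP the barrier, counted from the separated molecules, rises by 4.2 kcal/mol; both barriers are in electronic energy in the gas phase. Then, from B3LYP-D3(BJ)/def2-SVP to ωB97X-D/6-311+G(d,p)//B3LYP-D3(BJ)/def2-SVP the barrier, counted from the separated molecules, rises by 5.5 kcal/mol; both barriers are in electronic energy in the gas phase.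

First, going from the gas phase to a conductor-like polarizable continuum model of acetonitrile at B3LYP-D3(BJ)/def2-SVP, in electronic energy, raises the barrier, counted from the separated molecules, by 1.7 kcal/mol. Next, going from the gas phase to the SMD (solvation model based on density) continuum model of acetonitrile at B3LYP-D3(BJ)/def2-SVP, in electronic energy, raises the barrier, counted from the separated molecules, by 2.1 kcal/mol. For the other medium, going from the gas phase to a conductor-like polarizable continuum model of toluene at B3LYP-D3(BJ)/def2-SVP, in electronic energy, moves the barrier, counted from the separated molecules, by 1.0 kcal/mol: the two values count as about the same. Finally, going from the gas phase to the SMD (solvation model based on density) continuum model of toluene at B3LYP-D3(BJ)/def2-SVP, in electronic energy, raises the barrier, counted from the separated molecules, by 1.4 kcal/mol.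

Where does the step lead? The step has a reaction energy of -29.2 kcal/mol at ωB97M-V/def2-TZVP//B3LYP-D3(BJ)/def2-SVP in the gas phase, in electronic energy, between the minima at the two ends of the path. It shows a reaction energy of -30.7 kcal/mol at ωB97M-V/def2-TZVP//B3LYP-D3(BJ)/def2-SVP in the gas phase, in electronic energy, between the separate, relaxed molecules of the two sides. It carries a reaction energy of -25.5 kcal/mol at B3LYP-D3(BJ)/def2-SVP in the gas phase, in electronic energy, between the minima at the two ends of the path. The blind forecast of -20.0 kcal/mol for the reaction energy in electronic energy between the separate, relaxed molecules of the two sides at ωB97M-V/def2-TZVP//B3LYP-D3(BJ)/def2-SVP in the gas phase was 10.7 kcal/mol too high.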